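`C[C@@H:4]1[CH:9]=[C:3](c2ccccc2Cl)[CH2:2][N:7]=[N:1]1`

A methyl group and one hydrogen sit on C4, two hydrogens on C2, and an ortho-chlorophenyl group on C3, the ring carbon next to C2, in the reaction `C[C@@H:4]1[CH:9]=[C:3](c2ccccc2Cl)[CH2:2][N:7]=[N:1]1>>C/[CH:4]=[CH:9]\[C:3](c1ccccc1Cl)=[CH2:2].[N:7]#[N:1]`. As drawn, from left to right, this step is a retro-Diels-Alder loss of dinitrogen from a 3,6-dihydropyridazine to a diene. The reactant `C[C@@H:4]1[CH:9]=[C:3](c2ccccc2Cl)[CH2:2][N:7]=[N:1]1` is a six-membered ring of C4, C9, C3, C2, N7 and N1, with a double bond between the two nitrogens and another between C9 and C3. C4 is a stereocentre joined to N1, and C2 is joined to N7. On the product side stand two molecules. One is the diene `[CH2:2]=[C:3](/[CH:9]=[CH:4]\C)c1ccccc1Cl`, an open chain of the four carbons C4, C9, C3 and C2, with the methyl group on C4 and the chlorophenyl group on C3. The other is dinitrogen, `[N:7]#[N:1]`, made of N1 and N7. Two bonds break: C4-N1 and C2-N7. C4-C9 rises to a double bond, and so does C3-C2, while C9-C3 drops to a single bond. N7-N1 becomes a triple bond. As drawn, the methyl group and C3 lie on the same side of the new C4-C9 double bond, and C2 is the unsubstituted methylene end of the diene. Only the level of the energy changes: the geometries are those of B3LYP-D3(BJ)/def2-SVP; all energies are electronic energies in the gas phase; each reaction energy is taken between the separate, relaxed molecules of the two sides. This step's reaction energy is -30.3 kcal/mol at B3LYP/def2-SVP and -28.3 kcal/mol at B3LYP-D3(BJ)/def2-SVP; that is a shift of +2.0 kcal/mol. For this class (345 counted steps), the median shift is +3.9 kcal/mol and eight of ten fall between +3.3 kcal/mol and +5.6 kcal/mol; among those counted, this step lies under that span. For a further step of this class, the reaction energy at B3LYP-D3(BJ)/def2-SVP is estimated as the one at B3LYP/def2-SVP plus 3.9 kcal/mol, usually to within 1.7 kcal/mol (how far the span above reaches from its median); that margin is on the change of level alone. On this step: -30.3 kcal/mol plus 3.9 kcal/mol gives -26.4 kcal/mol; at B3LYP-D3(BJ)/def2-SVP the calculation gives -28.3 kcal/mol; the difference, 1.9 kcal/mol, is outside the margin.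

How often such an estimate holds was counted on some computed cases of the class; for further cases it may hold less often.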